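The question: which bonds change in the step `C[C@:9](c1ccoc1)([CH2:6][CH:2]=[CH2:1])[CH:4]=[CH2:7]>>C/[C:9](c1ccoc1)=[CH:4]\[CH2:7][CH2:1][CH:2]=[CH2:6]`, and what barrier does the calculation give it?

The step drawn here, read from left to right, is a Cope rearrangement.

In the reactant, C9 is a carbon with no hydrogen and four different groups: a methyl group, a furan ring joined through a ring carbon beta to the oxygen, a vinyl group made of C4 and C7, and an allyl group made of C6, C2 and C1. As drawn, C9 is a stereocentre. C6 is a methylene carbon linking C9 to C2, and C2 is doubly bonded to C1, a methylene end. C4 bears one hydrogen and is doubly bonded to C7, the second methylene end. Read along the chain, C1, C2, C6, C9, C4 and C7 make a stretch of six carbons with a double bond at each end and the single bond C6-C9 in the middle. The methyl group and the furan ring stand on C9 and keep their bonds to it on both sides of the arrow.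

C1-C7 forms, joining the two methylene ends, and C6-C9 breaks. C2-C6 rises to a double bond, and so does C9-C4. C1-C2 drops to a single bond, and so does C4-C7. At the saddle point the reacting atoms form a ring of six atoms, in a boat shape.

The product has a terminal double bond between C2 and C6. C9 is now a double-bond carbon and no stereocentre, and its methyl group stands on the same side of the C9-C4 double bond as C7.

Counted from the reactant at its lowest located minimum: electronic energies, gas phase, geometries from B3LYP-D3(BJ)/def2-SVP throughout.

35.1 kcal/mol at B3LYP-D3(BJ)/def2-SVP, 34.2 kcal/mol at B3LYP-D3(BJ)/def2-TZVP: this step's barrier moves by -0.9 kcal/mol between the two.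

That move has a median of -0.3 kcal/mol in its class (506 steps computed alike) and runs from -1.0 kcal/mol to +0.7 kcal/mol in eight of ten: this step lies inside that span.

Between B3LYP-D3(BJ)/def2-SVP and B3LYP-D3(BJ)/def2-TZVP the class's median move is small, -0.3 kcal/mol: on a next step of this class computed alike it is the allowance that counts: 1.0 kcal/mol around the barrier at B3LYP-D3(BJ)/def2-SVP with the median added, as in eight of ten or more of these steps.

For this step too the sum came within the allowance: 34.8 kcal/mol, 0.6 kcal/mol from its barrier at B3LYP-D3(BJ)/def2-TZVP. On the same geometries the more reliable ωB97M-V/def2-TZVP gives this step a barrier of 45.3 kcal/mol.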